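What does the drawing alone settle? The step as drawn is `CCOC(=O)[C:7]#[N+:6][S-:5].C[C:8](C)=[CH:4]C=O>>CCOC(=O)[C:7]1=[N:6][S:5][C:8](C)(C)[C@H:4]1C=O`. C7 carries the ester group and is triply bonded to N6. N6 bears the positive charge and is joined to S5, which bears the negative charge. In the other molecule, C8 carries two methyl groups and is double-bonded to C4, and C4 carries the aldehyde group. The new bonds are C7-C4 and S5-C8. C4-C8 drops to a single bond, and C7-N6 is drawn triple on the left and double on the right. The product is drawn with a five-membered ring.

As drawn, from left to right, this step is a 1,3-dipolar cycloaddition of a nitrile sulfide to an alkene.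

What should the climb cost? The forecaster reasoned that the dipole would be a fragile, high-energy species and that its cycloadditions would come easily. The forecaster mistook the ester group and the aldehyde group, which are both electron acceptors, for a matched pair, and argued that they would lower the barrier. The forecaster expected some cost at C8, which would become quaternary.

And what should the whole step release? The forecaster reasoned that two pi bonds would be traded for two sigma bonds in a ring. It expected a strongly downhill step because the dipole would be unstable. It thought that the new quaternary carbon would take some of that energy back.

Before any of this can be tested, the terms of the count have to be fixed. The level is ωB97M-V/def2-TZVP//B3LYP-D3(BJ)/def2-SVP in the gas phase and the energies are given in electronic energy, unless something else is named; a barrier is counted from the separated molecules.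

How high, then, is the saddle point? The calculation arrives at a barrier of 7.6 kcal/mol in electronic energy above the separated molecules at ωB97M-V/def2-TZVP//B3LYP-D3(BJ)/def2-SVP in the gas phase. Concerning the height of the saddle point, the blind forecast of 15.0 kcal/mol for the barrier in electronic energy above the separated molecules at ωB97M-V/def2-TZVP//B3LYP-D3(BJ)/def2-SVP in the gas phase lies 7.4 kcal/mol over the calculated value.

A sceptic asks next what one figure is worth alone. On the geometries optimised at B3LYP-D3(BJ)/def2-SVP, the saddle point's and those of the minima on both sides, the barrier in electronic energy above the separated molecules in the gas phase comes to 3.2 kcal/mol at B3LYP-D3(BJ)/def2-SVP, 7.1 kcal/mol at M06-2X/6-311+G(d,p), 9.2 kcal/mol at M06-2X/def2-TZVP, 10.5 kcal/mol at ωB97X-D/def2-TZVP and 7.6 kcal/mol at ωB97M-V/def2-TZVP.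

Each of the others can be set against the first in that row. Taking that reference, in electronic energy in the gas phase, the change from B3LYP-D3(BJ)/def2-SVP to M06-2X/6-311+G(d,p)//B3LYP-D3(BJ)/def2-SVP raises the barrier, counted from the separated molecules, by 3.9 kcal/mol. In electronic energy in the gas phase, the change from B3LYP-D3(BJ)/def2-SVP to M06-2X/def2-TZVP//B3LYP-D3(BJ)/def2-SVP raises the barrier, counted from the separated molecules, by 5.9 kcal/mol. The third comparison completes the set: in electronic energy in the gas phase, the change from B3LYP-D3(BJ)/def2-SVP to ωB97X-D/def2-TZVP//B3LYP-D3(BJ)/def2-SVP raises the barrier, counted from the separated molecules, by 7.3 kcal/mol.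

Where does the step lead? The path ends with a reaction energy of -46.3 kcal/mol in electronic energy between the minima at the two ends of the path at ωB97M-V/def2-TZVP//B3LYP-D3(BJ)/def2-SVP in the gas phase. Beside it stands a reaction energy of -33.2 kcal/mol in electronic energy between the minima at the two ends of the path at B3LYP-D3(BJ)/def2-SVP in the gas phase. The remaining figure is a reaction energy of -53.1 kcal/mol in electronic energy between the separate, relaxed molecules of the two sides at ωB97M-V/def2-TZVP//B3LYP-D3(BJ)/def2-SVP in the gas phase. As for the energy of the whole step, the blind forecast of -41.0 kcal/mol for the reaction energy in electronic energy between the separate, relaxed molecules of the two sides at ωB97M-V/def2-TZVP//B3LYP-D3(BJ)/def2-SVP in the gas phase lies 12.1 kcal/mol over the calculated value.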